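Question: for the fragmentation `C[CH2:1][NH:4][CH:2]=O>>[H]/[N:4]=[CH:1]\C.O=[CH2:2]`, what did a forecast from the structures alone say about the transition state and the barrier, and what does the calculation give?

The forecaster could see the drawn structures, the list of bonds that change, and the method and medium to be used. It could see no geometry of the saddle point, no bond order and no energy. The structures themselves are quickly read. The reactant `C[CH2:1][NH:4][CH:2]=O` carries an ethyl group and a formyl group on N4. H1 sits on C1, the carbon of the ethyl group that is bonded to N4. In the products, the former H1 sits on the formyl carbon C2. So C2-H1 forms, C1-H1 breaks and N4-C2 breaks. C1-N4 rises to a double bond. The products are `[H]/[N:4]=[CH:1]\C` and `O=[CH2:2]`. The reacting atoms C1, H1, C2 and N4 form a ring of four atoms at the transition state.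

The forecaster reasoned that so small a ring would make the arrangement awkward, because the hydrogen would have to bridge two carbons kept apart by the nitrogen. It reasoned further that the amide linkage should be short and strong in the reactant, and that this strength would have to be given up. From both points the forecaster expected a high barrier, above those of hydrogen transfers in rings of six. The forecaster thought the methyl group on C1 would help only slightly. The forecaster argued that strong bonds would be traded for weaker ones, so the transition state should be late. It therefore expected N4-C2 to be considerably stretched, and it expected C2-H1 to be fairly short.

The saddle point and the energies are the RGD1 data set's: electronic energies at B3LYP-D3/TZVP in the gas phase, each side as the set optimised it, each molecule on its own. The set assigned the saddle point to this reaction with a trained classifier and reports no path followed from it at a DFT level. Bond orders (Wiberg, IAO basis) and IAO charges are ours, at B3LYP-D3(BJ)/def2-SVP on the set's geometries.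

The new bond to hydrogen comes up as the opening item of the geometry. The optimised saddle point has C2-H1 measuring 1.30 Å at the transition state. For this length, the forecast of 1.35 Å for C2-H1 is 0.05 Å longer than the calculated value and counts as a hit. The bond that H1 gives up appears with C1-H1 measuring 1.65 Å. The amide bond is next, and the same structure shows N4-C2 measuring 1.66 Å. The forecast of 1.85 Å for N4-C2 is 0.19 Å longer than the calculated value.

The bond orders say how far each bond has changed. On the two bonds to hydrogen: C2-H1 has made 62% of its change in bond order, and C1-H1 has made 72% of its change in bond order. For the amide bond, N4-C2 has made 46% of its change in bond order. Over the set, the three forming and breaking bonds have made 60% of their change in bond order on average. As to where the saddle point stands between the two sides, the blind forecast that the transition state would be late does not hold: the saddle point is central.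

Now the energies. The products lie at a reaction energy that comes to 40.0 kcal/mol. For the back reaction there is a reverse barrier above the separate products that comes to 44.6 kcal/mol. In the forward direction the calculation gives a barrier of 84.6 kcal/mol above the reactant. On this height, the blind forecast of 65.0 kcal/mol for the barrier lies 19.6 kcal/mol under the calculated value.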